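`[CH:1]#[N+:7][CH2-:2].COC[CH:3]=[CH2:9]`

Start with what hangs on the reacting atoms. C3 carries a methoxymethyl group, attached through its methylene carbon, with the ether oxygen next along the chain and a methyl group on that oxygen. C3 also has one hydrogen and a double bond to C9, a plain methylene end with two hydrogens and no substituent. That is all of `COC[CH:3]=[CH2:9]`, a small allyl methyl ether.

The other molecule, `[CH:1]#[N+:7][CH2-:2]`, is a chain of three heavy atoms with nothing on it but hydrogen. At one end stands C1 with one hydrogen, in the middle N7 with a formal positive charge, and at the other end C2, a methylene carbon with a formal negative charge. A triple bond joins the nitrogen to the end carbon with one hydrogen.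

Two bonds form when these molecules meet: C1-C9 and C2-C3. Each end of the three-atom chain is tied to one carbon of the double bond. C3-C9 drops to a single bond. The whole change, with its labels, is `[CH:1]#[N+:7][CH2-:2].COC[CH:3]=[CH2:9]>>COC[C@@H:3]1[CH2:2][N:7]=[CH:1][CH2:9]1`.

The product, `COC[C@H:3]1[CH2:9][CH:1]=[N:7][CH2:2]1`, is a ring of five atoms: four carbons and one nitrogen. Going round the ring from the nitrogen, the atoms run N7, C2, C3, C9, C1. The triple bond of the chain has become the ring's one double bond, and it lies at the nitrogen. C2 is now a ring methylene between N7 and C3, C9 is a ring methylene between C3 and C1, and C1 keeps its one hydrogen. The methoxymethyl group stays on C3 and is the ring's single substituent, with its oxygen and methyl group untouched. C3 now carries four different groups and is drawn with one defined configuration.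

This reaction's class has a card, which rests on 30 reactions of our own computing; each is, as drawn, a 1,3-dipolar cycloaddition of a nitrile ylide to an alkene, and has a path that joins its two ends; all of them are computed here along the path that bonds the substituted carbon of the alkene to the ylide carbon of the dipole, and pair a nitrile ylide with a 1,1-disubstituted alkene or a monosubstituted alkene. At ωB97M-V/def2-TZVP//B3LYP-D3(BJ)/def2-SVP in the gas phase, all energies are electronic; a barrier counts from the separated molecules. From -1.1 kcal/mol to 11.5 kcal/mol run the middle eight tenths of the card's barriers; the median of all is 5.5 kcal/mol. Tried on its own members, each left out in turn, the median of the others misses the calculated barrier by 4.8 kcal/mol on the mean; 17% of these estimates lie within two kcal/mol. For this reaction the estimate, the median of the other members, is 5.0 kcal/mol. Calculated, the barrier is 7.3 kcal/mol. Against the card's middle eight tenths this barrier lies inside the span. At 2.3 kcal/mol too low, the estimate's miss is smaller than the card's mean error of 4.8 kcal/mol. At the saddle point, C1-C9: between 2.30 Å and 2.39 Å in eight of ten of the card's reactions, 2.34 Å by the card's estimate, 2.39 Å in the calculation; C2-C3: between 2.47 Å and 2.79 Å in eight of ten of the card's reactions, 2.59 Å by the card's estimate, 2.49 Å in the calculation. The saddle point is early, judged by how far the bond changes have come.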